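What happens to this cycloaddition when the methyl group on the diene is replaced by a trifluoromethyl group?

Let us begin with the drawings and take them slowly. The trifluoromethyl member is `FC(F)(F)/[CH:6]=[CH:7]/[CH:8]=[CH2:4].CO/[CH:1]=[CH:9]/C#N>>CO[C@H:1]1[C@H:6](C(F)(F)F)[CH:7]=[CH:8][CH2:4][C@@H:9]1C#N`. The methyl member is the same reaction with `[CH2:4]=[CH:8]/[CH:7]=[CH:6]/C` in place of the diene `[CH2:4]=[CH:8]/[CH:7]=[CH:6]/C(F)(F)F`. The partner in both is `CO/[CH:1]=[CH:9]/C#N`, with a methoxy group on C1 and a cyano group on C9. On the diene, the varied group stands on C6, and C4 at the other end carries no group. Two bonds form, C4-C9 and C6-C1, and C8-C7 rises to a double bond, while C4-C8, C6-C7 and C1-C9 drop to single bonds. The product has a ring of six atoms. The change therefore sits directly on an atom that takes on a new bond, and that atom joins the carbon with the methoxy group.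

Now for what someone would expect from these drawings alone. The forecaster reasoned that the cyano group would outweigh the methoxy group, and that this partner would pair best with an electron-rich diene. A methyl group on C6 was expected to act as a mild donor and tighten the orbital match. The forecaster thought a trifluoromethyl group would pull electron density out of the diene and worsen that match. It argued that the bigger trifluoromethyl group would meet extra repulsion near C1. The forecaster concluded that the methyl member would have the lower barrier by a clear gap.

Every energy from here on is computed, and unless something else is named, barriers are counted from the separated molecules and given in electronic energy, in the gas phase, at ωB97M-V/def2-TZVP//B3LYP-D3(BJ)/def2-SVP. Each member's transition state is the endo one; the exo paths are not compared here. The blind forecast that the methyl member would have the lower barrier does not hold: the barrier in electronic energy above the separated molecules at ωB97M-V/def2-TZVP//B3LYP-D3(BJ)/def2-SVP in the gas phase for the trifluoromethyl member, 24.8 kcal/mol, is lower than that for the methyl member, 27.0 kcal/mol. On the size of the gap between the two members, the blind forecast of 4.0 kcal/mol for the gap by which the methyl member would lie below the other, both barriers taken in electronic energy above the separated molecules at ωB97M-V/def2-TZVP//B3LYP-D3(BJ)/def2-SVP in the gas phase, came out 6.2 kcal/mol too large. Read from one member to the other in the calculation, the barrier in electronic energy above the separated molecules at ωB97M-V/def2-TZVP//B3LYP-D3(BJ)/def2-SVP in the gas phase of the trifluoromethyl member lies 2.2 kcal/mol below that of the methyl member.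

Let us look inside each transition state. Charges are IAO charges and bond orders are Wiberg bond orders in the IAO basis, at B3LYP-D3(BJ)/def2-SVP. The varied group stands on C6, and the bond to ask about is C6-C1. Here the share of its change in bond order that C6-C1 has made at the transition state of the methyl member, 40%, is larger than that at the transition state of the trifluoromethyl member, 33%. Then comes the bond at the unsubstituted end, where the share of its change in bond order that C4-C9 has made at the transition state of the methyl member, 39%, is smaller than that at the transition state of the trifluoromethyl member, 45%. Within the methyl member, C6-C1 and C4-C9 are about equally far along at the transition state of the methyl member. For the position on the path, the transition state is early in both members.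

Charges are worth a look too, beginning with the carbon that carries the varied group: the charge on C6 at the transition state of the methyl member, -0.11 e, is more positive than that at the transition state of the trifluoromethyl member, -0.25 e. On the carbon with the cyano group, the charge on C9 at the transition state of the trifluoromethyl member, -0.21 e, is more positive than that at the transition state of the methyl member, -0.24 e.

Each path ends at its ring product, and the reaction energy in electronic energy between the separate, relaxed molecules of the two sides at ωB97M-V/def2-TZVP//B3LYP-D3(BJ)/def2-SVP in the gas phase for the methyl member, -40.1 kcal/mol, and that for the trifluoromethyl member, -41.0 kcal/mol, are about the same. The calculation has one further pair of barriers for you to set beside the first: the barrier in electronic energy above the separated molecules at B3LYP-D3(BJ)/def2-SVP in the gas phase for the trifluoromethyl member, 17.5 kcal/mol, is lower than that for the methyl member, 21.0 kcal/mol.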